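On the left of `O=[C:5]1[NH:1][CH2:8]CC[NH:3]1>>[H][H].[H]/[N:1]=[CH:8]/CC[N:3]=[C:5]=O` stands a cyclic urea, a ring of six atoms. C5 carries the carbonyl oxygen and is bonded to both nitrogens, N1 and N3. N3 carries H3. N1 carries a hydrogen of its own and is bonded to C8, a ring methylene that carries H8. Two further methylene groups link C8 to N3.

Now read across to the right side. H3 and H8 leave as a molecule of hydrogen: H8-H3 forms, and C8-H8 and N3-H3 break. C5-N1 breaks as well, which opens the ring. N1-C8 rises to a double bond, which leaves an imine with its hydrogen still on N1. C5-N3 rises to a double bond, and N3, C5 and the oxygen make up an isocyanate group on the open chain. All of this belongs to the same step. At the saddle point the reacting atoms form a ring of six atoms: H3, H8, C8, N1, C5 and N3.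

A barrier quoted in a paper always comes with a level attached. How high is this saddle point above the reactant end of the path? How far does that number differ from level to level?

The saddle point and the minima on both sides were optimised at B3LYP-D3(BJ)/def2-SVP, and every other level here is a single point on those geometries. What follows is electronic energy at B3LYP-D3(BJ)/def2-SVP in the gas phase wherever nothing else is named, with each barrier counted from the minimum at the reactant end of the path.

Begin with the pair of levels whose names differ by the dispersion term. At B3LYP-D3(BJ)/def2-SVP, in electronic energy, the D3(BJ) dispersion term lowers the barrier, counted from the minimum at the reactant end of the path, by 2.2 kcal/mol. Two levels remain, each with a name and a basis set of its own. Taking them in turn, going from B3LYP-D3(BJ)/def2-SVP to M06-2X/def2-TZVP//B3LYP-D3(BJ)/def2-SVP, in electronic energy in the gas phase, raises the barrier, counted from the minimum at the reactant end of the path, by 5.4 kcal/mol. For the remaining one, going from B3LYP-D3(BJ)/def2-SVP to ωB97M-V/def2-TZVP//B3LYP-D3(BJ)/def2-SVP, in electronic energy in the gas phase, raises the barrier, counted from the minimum at the reactant end of the path, by 4.4 kcal/mol.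

Those are the shifts; now the barriers themselves. With the saddle point and the minima on both sides kept as optimised at B3LYP-D3(BJ)/def2-SVP, the barrier in electronic energy above the minimum at the reactant end of the path in the gas phase comes to 90.7 kcal/mol at B3LYP-D3(BJ)/def2-SVP, 93.0 kcal/mol at B3LYP/def2-SVP, 96.1 kcal/mol at M06-2X/def2-TZVP and 95.2 kcal/mol at ωB97M-V/def2-TZVP.

What does the ring opening cost between the two ends of the path, level by level? The calculation has a reaction energy of 50.1 kcal/mol in electronic energy between the minima at the two ends of the path at B3LYP-D3(BJ)/def2-SVP in the gas phase. Beside that stands a reaction energy of 49.1 kcal/mol in electronic energy between the minima at the two ends of the path at B3LYP/def2-SVP//B3LYP-D3(BJ)/def2-SVP in the gas phase. Then comes a reaction energy of 49.4 kcal/mol in electronic energy between the minima at the two ends of the path at M06-2X/def2-TZVP//B3LYP-D3(BJ)/def2-SVP in the gas phase. The set closes with a reaction energy of 50.2 kcal/mol in electronic energy between the minima at the two ends of the path at ωB97M-V/def2-TZVP//B3LYP-D3(BJ)/def2-SVP in the gas phase.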